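The hydrogen member is drawn as `CN1[CH2:5][CH:7]=[CH:6][CH2:1]1>>Cn1[cH:5][cH:7][cH:6][cH:1]1.[H][H]`, and the chloro member as `CN1[CH2:5][CH:7]=[C:6](Cl)[CH2:1]1>>Cn1[cH:5][cH:7][c:6](Cl)[cH:1]1.[H][H]`. One class holds both reactions shown: taken from left to right as drawn, either one is a loss of dihydrogen from a five-membered ring (a 1,4-elimination across the ring).

One change separates the two structures: the group on C6 is hydrogen in the hydrogen member and chlorine in the chloro member. The left-hand side of each reaction holds one molecule, a five-membered ring of one nitrogen and four carbons, with a methyl group on the nitrogen, the double bond C7-C6, and the methylene carbons C5 and C1 bonded to the nitrogen. The right-hand side holds two molecules: the ring, with one hydrogen each on C5 and C1, and dihydrogen. In both members H5-H1 forms, and H5-C5 and C1-H1 break. C5-C7 and C6-C1 gain double-bond character, and C7-C6 drops to a single bond. In the chloro member, chlorine stands on C6 on both sides: C6 is an end of C7-C6 and of C6-C1, lies next to C1, the carbon of the broken C1-H1, and is separated from C5 by C7.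

Right-hand side less left-hand side, taken between the separate, relaxed molecules of the two sides: that is either member's reaction energy; a difference of 1.0 kcal/mol or less is too close to call; above that, the lower reaction energy is the more negative or less positive one; the structures of reactants and products were optimised once, in the gas phase, and both media use them; neither the kind of energy nor the level changes: each number is an electronic reaction energy at B3LYP-D3(BJ)/def2-SVP. Taken in the gas phase, the reaction energy is 3.6 kcal/mol in the hydrogen member's case and 6.1 kcal/mol in the chloro member's, so that the hydrogen member lies 2.5 kcal/mol lower. The hydrogen member has a reaction energy of 1.4 kcal/mol in a conductor-like polarizable continuum model of acetonitrile, the chloro member one of 3.6 kcal/mol; the difference comes to 2.2 kcal/mol, and the lower value belongs to the hydrogen member. The chloro member's reaction energy less the hydrogen member's equals the energy of an exchange on paper, in which the chloro member's reaction runs forwards and the hydrogen member's backwards. Putting the conductor-like model of acetonitrile in place of the gas phase shifts the hydrogen member's reaction energy by -2.2 kcal/mol and the chloro member's by -2.5 kcal/mol; that takes the difference from +2.5 kcal/mol to +2.2 kcal/mol: a change of 0.3 kcal/mol. The count for this class covers 213 pairs built from 178 reactions: one reaction energy shifts by 1.1 kcal/mol and a pair's difference by 0.1 kcal/mol (median sizes); in eight pairs out of ten the difference changes by 0.3 kcal/mol at most; for the 88 pairs that can be ranked in the gas phase, the ranking in the conductor-like model of acetonitrile is the same in 82, reversed in none and too close to call in 6; this pair is part of that count. For one more pair from the class, take the difference as it stands in the gas phase and use that value in the conductor-like model of acetonitrile: eight pairs out of ten stay within 0.3 kcal/mol; of the 88 ranked pairs the ranking survives in 82; the 0.1 kcal/mol of a difference compares with 1.1 kcal/mol for a reaction energy on its own: at least double; whether the continuum model is right in itself, these counts do not say. Held against that rule, this pair's difference changes by 0.3 kcal/mol, within the rule's 0.3 kcal/mol; the ranking is the same both times: the hydrogen member lies lower in the gas phase and in the conductor-like model of acetonitrile.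

How often such an estimate holds was counted on some computed cases of the class; for further cases it may hold less often.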